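What does one acetyl group on the carbon of a diazo compound do to its ring-forming reaction with a nitrile? Start with the parent reaction, `[CH2:7]=[N+:9]=[N-:1].C1COC([C:6]#[N:5])O1>>C1COC([C:6]2=[N:5][N:1]=[N:9][CH2:7]2)O1`. The diazo partner is `[CH2:7]=[N+:9]=[N-:1]`: C7 is its carbon, N9 the central nitrogen and N1 the end nitrogen. The nitrile is `[N:5]#[C:6]C1OCCO1`: C6 is the cyano carbon, N5 the cyano nitrogen, and C6 is attached to a ring with two oxygens. Two bonds form, C7-C6 and N1-N5, and a new ring of five atoms closes, made of C7, N9, N1, N5 and C6.

Now swap one hydrogen on C7 for an acetyl group, giving `CC(=O)[CH:7]=[N+:9]=[N-:1]`, and leave the nitrile as it is. Draw both reactions side by side and the difference is that single group. C7 gains a new bond, so the change sits directly on a reacting atom and not next to one.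

That leaves plain questions for anyone planning to use either reagent. How high is each barrier? How far has each new bond come at the transition state, and how evenly do the two bonds form? Where does each reaction end?

Unless something else is named, an energy here is an electronic energy at ωB97M-V/def2-TZVP on geometries from B3LYP-D3(BJ)/def2-SVP in the gas phase, and a barrier is counted from the separated molecules. Turning to the barrier, going from the hydrogen member to the acetyl member raises the barrier in electronic energy above the separated molecules at ωB97M-V/def2-TZVP//B3LYP-D3(BJ)/def2-SVP in the gas phase by 4.2 kcal/mol, from 16.6 kcal/mol to 20.8 kcal/mol.

Next, the transition states. By bond order is meant the Wiberg bond order in the IAO basis, at B3LYP-D3(BJ)/def2-SVP. The bond to look at is C7-C6, on the carbon that carries the new group, and then N1-N5, at the other end of the forming ring. Does either bond stand at a different stage in the two members? The two members are about the same in the mean share of their change in bond order that the two forming bonds have made, the share of its change in bond order that C7-C6 has made and the share of its change in bond order that N1-N5 has made, all at the transition state.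

And where do the transition states lie on the path? The transition state is early in both members.

How evenly do the bonds form? The calculation has a synchronicity of 0.70 at the transition state of the hydrogen member and a synchronicity of 0.75 at the transition state of the acetyl member.

Where does each reaction end, once the ring is shut? The reaction energy in electronic energy between the separate, relaxed molecules of the two sides at ωB97M-V/def2-TZVP//B3LYP-D3(BJ)/def2-SVP in the gas phase for the hydrogen member, -17.7 kcal/mol, is lower than that for the acetyl member, -12.8 kcal/mol.

For a last look at the barriers, the barrier in electronic energy above the separated molecules at B3LYP-D3(BJ)/def2-SVP in the gas phase for the acetyl member, 16.5 kcal/mol, is higher than that for the hydrogen member, 12.7 kcal/mol.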